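Notes to self on one saddle point and its several barriers. Bonds to track in `COC/[CH:9]=[CH:6]/[CH2:4][B:8](OC)OC>>COC[C@H:9]([CH:6]=[CH2:4])[B:8](OC)OC`: B8-C9 has to form and B8-C4 has to break. As drawn, from left to right, this step is a 1,3-borotropic shift of an allylboron compound. In the same step, C4-C6 rises to a double bond and C6-C9 drops to a single bond. The carbon-carbon double bond thus moves along the three-carbon chain. Boron keeps its two methoxy groups on both sides, and the methoxymethyl group stays on C9.

So what do I mean when I write "the barrier" for this step? How high is the saddle point over the reactant, and what happens to that figure as I go from one kind of energy to the next? And where does the path end, measured against where it began?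

Convention for these notes: what follows is electronic energy at ωB97M-V/def2-TZVP on geometries from B3LYP-D3(BJ)/def2-SVP in the gas phase wherever nothing else is named, with each barrier counted from the reactant at its lowest located minimum. The saddle point comes with a barrier in electronic energy above the reactant at its lowest located minimum at ωB97M-V/def2-TZVP//B3LYP-D3(BJ)/def2-SVP in the gas phase that comes to 41.0 kcal/mol.

Next on the ladder is zero-point energy, where the saddle point carries a barrier in electronic energy with zero-point energy above the reactant at its lowest located minimum at ωB97M-V/def2-TZVP//B3LYP-D3(BJ)/def2-SVP in the gas phase that comes to 40.0 kcal/mol. Seen as a shift, going from electronic energy to electronic energy with zero-point energy at B3LYP-D3(BJ)/def2-SVP in the gas phase moves the barrier, counted from the reactant at its lowest located minimum, by 1.0 kcal/mol, which counts as about the same. Enthalpy is the next rung, and there the saddle point has a barrier in enthalpy above the reactant at its lowest located minimum at ωB97M-V/def2-TZVP//B3LYP-D3(BJ)/def2-SVP in the gas phase that comes to 39.4 kcal/mol. Going from electronic energy to enthalpy at B3LYP-D3(BJ)/def2-SVP in the gas phase lowers the barrier, counted from the reactant at its lowest located minimum, by 1.6 kcal/mol. Then free energy enters, and the harmonic treatment carries a barrier in free energy (harmonic, 1 atm) above the reactant at its lowest located minimum at ωB97M-V/def2-TZVP//B3LYP-D3(BJ)/def2-SVP in the gas phase that comes to 42.0 kcal/mol. Going from electronic energy to free energy (harmonic, 1 atm) at B3LYP-D3(BJ)/def2-SVP in the gas phase moves the barrier, counted from the reactant at its lowest located minimum, by 1.0 kcal/mol, which counts as about the same.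

The treatment of low modes after Grimme places each vibration's entropy between that of a harmonic oscillator and that of a free rotor, closer to the rotor the softer the vibration, and it keeps zero-point energy and enthalpy harmonic. With that treatment the saddle point has a barrier in free energy (low modes after Grimme, 1 atm) above the reactant at its lowest located minimum at ωB97M-V/def2-TZVP//B3LYP-D3(BJ)/def2-SVP in the gas phase that comes to 41.1 kcal/mol.

Last comes the standard state. The harmonic free energy there shows a barrier in free energy (harmonic, 1 M) above the reactant at its lowest located minimum at ωB97M-V/def2-TZVP//B3LYP-D3(BJ)/def2-SVP in the gas phase that comes to 42.0 kcal/mol. The low-mode version comes with a barrier in free energy (low modes after Grimme, 1 M) above the reactant at its lowest located minimum at ωB97M-V/def2-TZVP//B3LYP-D3(BJ)/def2-SVP in the gas phase that comes to 41.1 kcal/mol.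

Now the other end of the path, where boron is bonded to C9 and C4 is a terminal methylene end. The step has a 2.6 kcal/mol reaction energy in electronic energy between the minima at the two ends of the path at ωB97M-V/def2-TZVP//B3LYP-D3(BJ)/def2-SVP in the gas phase. The step also shows a 2.6 kcal/mol reaction energy in electronic energy between the minima at the two ends of the path at B3LYP-D3(BJ)/def2-SVP in the gas phase.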